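Let us begin with what the forecaster could see: the two sides of the step, the bonds that change, the level and the medium. It saw no number from the calculation, so it had no energy and no length to work from. We write the step on the board: `C[C@]1(Br)C[C@@H:2]2[C:6](=O)[O:4][C@H:7]1[CH:8]=[CH:5]2>>O=[C:6]=[O:4].C[C@]1(Br)C[CH:2]=[CH:5][CH:8]=[CH:7]1`. The step drawn here, read from left to right, is a retro-Diels-Alder loss of carbon dioxide from the bicyclic adduct of a 2-pyrone and an alkene.

Let us read the drawing slowly. The left side has a six-membered carbon ring made of C2, C5, C8, C7, the carbon bearing methyl and bromine, and a methylene group. C6 and O4 span that ring as a bridge from C2 to C7, and C6 also carries the carbonyl oxygen. C2-C6 and C7-O4 break, and the bridge leaves as carbon dioxide. In the ring, C2-C5 rises to a double bond, C8-C7 rises to a double bond, and C5-C8 drops to a single bond. On the departing piece, O4-C6 rises to a double bond.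

From here the forecaster had only reasoning to go on. The forecaster reasoned that a conjugated diene and a very stable linear molecule would make the step downhill. It thought that the strength of the bonds being broken would still set the height of the barrier. The forecaster reasoned that O4 was already polarized toward leaving, and that C7 could tolerate partial positive character. It expected the ordinary single bond C2-C6 to stretch to a length close to that of C7-O4 and slightly beyond it. A moderately downhill step with both bonds partly stretched should have its transition state central on the path.

Now we turn to the calculation, and we start with the geometry of the saddle point. Take the carbon-carbon bond: the path opens with C2-C6 at 1.53 Å at the reactant end of the path and arrives at C2-C6 at 1.75 Å at the transition state. The forecast of 2.20 Å for C2-C6 came out 0.45 Å too long. Across the ring, the carbon-oxygen bond starts as C7-O4 at 1.45 Å at the reactant end of the path and stands as C7-O4 at 2.23 Å at the transition state. The forecast of 2.08 Å for C7-O4 came out 0.15 Å too short, which counts as a hit.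

Let us move from distances to electrons, and here bond orders are Wiberg bond orders in the IAO basis and charges are IAO charges, at B3LYP-D3(BJ)/def2-SVP. The bond order of C2-C6 at the transition state, 0.63, is larger than that of C7-O4, 0.25. Around the ring, the optimised structure has a C2-C5 bond order of 1.24 at the transition state, a C8-C7 bond order of 1.42 and a C5-C8 bond order of 1.47. On the bridge we find an O4-C6 bond order of 1.48.

How far has each breaking bond come? C2-C6 has covered 33% of the way to its product bond order, while C7-O4 has covered 72% of the way to its product bond order. Along the path C7-O4 changes before C2-C6. On average the two breaking bonds stand at 53% of their change in bond order at the transition state, and the calculation assigns a synchronicity of 0.63 at the transition state. The blind forecast that the transition state would be central holds: this is a central transition state. The path runs in one stage. The saddle point has a single imaginary frequency of 456i cm-1, and in that mode C2-C6 makes up 61% of the stretching of the two breaking bonds in the imaginary mode.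

That leaves the energies, and we fix our terms before writing any on the board: unless something else is named, barriers are counted from the minimum at the reactant end of the path and given in electronic energy, in the gas phase, at ωB97M-V/def2-TZVP//B3LYP-D3(BJ)/def2-SVP. For the two ends of the step, we write down a reaction energy of -7.7 kcal/mol between the minima at the two ends of the path, in electronic energy at ωB97M-V/def2-TZVP//B3LYP-D3(BJ)/def2-SVP in the gas phase. A side question on the medium comes next: at B3LYP-D3(BJ)/def2-SVP, in electronic energy, a conductor-like polarizable continuum model of acetonitrile in place of the gas phase lowers the barrier, counted from the reactant at its lowest located minimum, by 2.2 kcal/mol. Now for the climb itself: one set of structures, the saddle point and the minima on both sides as optimised at B3LYP-D3(BJ)/def2-SVP, gives a barrier in electronic energy above the minimum at the reactant end of the path in the gas phase of 30.9 kcal/mol at B3LYP-D3(BJ)/def2-SVP, 41.2 kcal/mol at M06-2X/6-31G(d), 36.5 kcal/mol at PBE0-D3(BJ)/def2-SVP, 36.5 kcal/mol at ωB97X-D/def2-TZVP and 38.9 kcal/mol at ωB97M-V/def2-TZVP. The blind forecast of 31.0 kcal/mol for the barrier in electronic energy above the minimum at the reactant end of the path at ωB97M-V/def2-TZVP//B3LYP-D3(BJ)/def2-SVP in the gas phase came out 7.9 kcal/mol too low.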